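`c1ccc(O[C@@H:9]([CH2:6][CH:4]=[CH2:5])[CH:1]=[CH2:2])cc1>>c1ccc(O/[CH:9]=[CH:1]\[CH2:2][CH2:5][CH:4]=[CH2:6])cc1`

`FC(F)[C@@H:9]([CH2:6][CH:4]=[CH2:5])[CH:1]=[CH2:2]>>FC(F)/[CH:9]=[CH:1]\[CH2:2][CH2:5][CH:4]=[CH2:6]`

The two reactions shown share their class: either one, taken from left to right as drawn, is a Cope rearrangement.

The phenoxy member and the difluoromethyl member share one carbon skeleton in their reacting part. On the left-hand side of each stands an open chain of six carbon atoms, running C2, C1, C9, C6, C4, C5, with a double bond at either end of it, between C1 and C2 and between C4 and C5. On the right-hand side of each stands again an open chain of six carbon atoms, now running C9, C1, C2, C5, C4, C6. The new bond is C5-C2, a single bond, and C6-C9 is lost. C4-C6 rises to a double bond and C9-C1 rises to a double bond, while C5-C4 drops to a single bond and C1-C2 drops to a single bond. The one group changed is the substituent on C9: the phenoxy member carries a phenoxy group, bound through its oxygen, and the difluoromethyl member a difluoromethyl group, bound through its carbon. On both sides that group sits directly on C9, an atom whose bonds change. On the left-hand side C9 holds the bond to C6 that is lost, and on the right-hand side C9 is one end of the double bond to C1.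

The same structures, optimised at B3LYP-D3(BJ)/def2-SVP, are used for both kinds of energy, and the harmonic frequencies come from that level; the level B3LYP-D3(BJ)/def2-SVP and the gas phase are common to the four reaction energies; reaction energies are ranked with their signs, the more negative being the lower, and not ranked at 1.0 kcal/mol or less apart; one definition serves both members: right-hand side less left-hand side, taken between the reactant and the product, each at its lowest located minimum; in the free energies the temperature is 298.15 K and each molecule is an ideal gas at 1 atm.

The phenoxy member's reaction energy in electronic energy amounts to -3.9 kcal/mol, the difluoromethyl member's to 1.0 kcal/mol, so that the phenoxy member lies 4.9 kcal/mol lower.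

In free energy the reaction energy of the phenoxy member is -3.3 kcal/mol and that of the difluoromethyl member 1.3 kcal/mol; the phenoxy member's reaction energy is the lower of the two, by 4.6 kcal/mol.

The difference, the difluoromethyl member's reaction energy less the phenoxy member's, is what a formal exchange would cost or give: the difluoromethyl member's reaction forwards together with the phenoxy member's backwards.

Between electronic energy and free energy the shifts in reaction energy are +0.6 kcal/mol for the phenoxy member, +0.3 kcal/mol for the difluoromethyl member; that takes the difference from +4.9 kcal/mol to +4.6 kcal/mol: a change of 0.3 kcal/mol.

The count for this class covers 218 pairs built from 172 reactions: the median sizes are 0.6 kcal/mol for the shift of a reaction energy and 0.7 kcal/mol for the change of a difference; in eight pairs out of ten the change stays at 1.1 kcal/mol or less; a lower member is named in electronic energy in 157 pairs; in free energy that member stays lower in 135, gives way in none, and the call is too close in 22; this pair is part of that count.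

On a further pair from this class, take the difference as it stands in electronic energy and use that value in free energy: eight pairs out of ten stay within 1.1 kcal/mol; in 135 of the 157 ranked pairs the lower member stays the same; single reaction energies are shifted no more than differences in this class: 0.6 kcal/mol against 0.7 kcal/mol in the median; the accuracy of the harmonic treatment is not what these counts test.

Carried over unchanged, this pair's difference would be off by 0.3 kcal/mol, within the 1.1 kcal/mol allowed; the ranking is the same both times: the phenoxy member lies lower in electronic energy and in free energy.

How often such an estimate holds was counted on some computed cases of the class; for further cases it may hold less often.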